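`CC1=[CH:3][O:2][C:5](N)=[CH:7]C1`

Student: How high is the barrier for moving C3 from O2 over to C7 in this ring, and what does the transition state look like?

Start with what the forecaster could see. It had the drawn reactant `CC1=[CH:3][O:2][C:5](N)=[CH:7]C1`, the drawn product `CC1=[CH:3][CH:7]([C:5](N)=[O:2])C1`, the list of bonds that change, and the level and medium of the calculation. It had no energy, no length and no bond order. The drawings say this. The reactant is a six-membered ring in which O2 stands between C3 and C5. C5 carries the amino group and is drawn with a double bond to C7. In the product C3 is bonded to C7, the ring has four carbon atoms, and C5 sits outside it as the carbon of an amide group. The C3-O2 bond breaks and the C3-C7 bond forms. C5-O2 rises to a double bond, and C5-C7 drops to a single bond.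

From these drawings the forecaster reasoned toward a barrier. It thought that a thermal shift of this kind would be disfavoured by its orbitals unless the migrating carbon could invert. The forecaster judged that a vinyl carbon locked into a ring could not do that, so it expected a stretched or polarised arrangement. The forecaster argued that the amino group should help the carbon-oxygen bond to loosen. It also reasoned that a tight arrangement of four centres and a small new ring would keep the cost up. On the look of the transition state, the forecaster assumed an energy balance close to even, so it expected a saddle point that would be central. It pictured the new carbon-carbon bond as one that would still be long while the bond to oxygen would be stretched but unreleased.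

Now the calculation, beginning with geometry. At the saddle point the reacting atoms form a ring of four atoms, and the optimised structure has C3-C7 at 2.20 Å at the transition state. The forecast of 2.20 Å for C3-C7 was exactly right, which counts as a hit. The bond to oxygen begins as C3-O2 at 1.37 Å at the reactant end of the path, and the computed saddle point places C3-O2 at 1.93 Å at the transition state. For this second distance, the forecast of 2.00 Å for C3-O2 was 0.07 Å too long, which counts as a hit.

The next question is how high this structure lies. A word on conventions: what follows is electronic energy at ωB97M-V/def2-TZVP on geometries from B3LYP-D3(BJ)/def2-SVP in the gas phase wherever nothing else is named, with each barrier counted from the minimum at the reactant end of the path. The climb comes out as a barrier of 78.3 kcal/mol in electronic energy above the minimum at the reactant end of the path at ωB97M-V/def2-TZVP//B3LYP-D3(BJ)/def2-SVP in the gas phase. On the energy, the blind forecast of 44.0 kcal/mol for the barrier in electronic energy above the minimum at the reactant end of the path at ωB97M-V/def2-TZVP//B3LYP-D3(BJ)/def2-SVP in the gas phase was 34.3 kcal/mol too low.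

What remains is how far the bonds have come, and for that the charges are IAO charges and the bond orders are of Wiberg's kind, in the IAO basis, at B3LYP-D3(BJ)/def2-SVP. In these terms C3-C7 has covered 45% of the way to its product bond order at the transition state, and C3-O2 has covered 61% of the way to its product bond order. On average the two forming and breaking bonds stand at 53% of their change in bond order. As to where the saddle point stands on the path, the blind forecast that the transition state would be central holds: this is a central transition state.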